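Let us read the board first: `CC(=O)OC[C@@:5]1(C(F)(F)F)[CH2:1][C:7](=O)[O:8]1>>CC(=O)OC[C:5](C(F)(F)F)=[CH2:1].O=[C:7]=[O:8]`. The reactant carries a four-membered ring. C5 bears a trifluoromethyl group and an acetoxymethyl group, and its other two bonds go to C1 and O8. C1 is a ring methylene, and C7 is the carbonyl carbon between C1 and O8.

The step drawn here, read from left to right, is a loss of carbon dioxide from a beta-lactone ([2+2] cycloreversion to an alkene).

Reading across, C1-C7 breaks and C5-O8 breaks, while C1-C5 rises to a double bond and O8-C7 rises to a double bond.

From the structures one would expect C5 to take on some positive character as its bond to O8 stretches. The forecaster reasoned that alkyl substitution at C5 would ease the charge separation. The forecaster argued that the trifluoromethyl group on C5 would resist that positive character. The forecaster concluded that the barrier should stay in the broad range of an unsubstituted four-membered lactone. For the reaction energy, the forecaster expected a clearly downhill step from opening the ring and forming carbon dioxide. The alkene with its trifluoromethyl group on the internal carbon should be slightly less stable, and electronic energy would get no entropic help.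

Before we write any energy, we fix the convention: the level is ωB97M-V/def2-TZVP//B3LYP-D3(BJ)/def2-SVP in the gas phase and the energies are given in electronic energy, unless something else is named; a barrier is counted from the reactant at its lowest located minimum. For this step the calculation finds a barrier in electronic energy above the reactant at its lowest located minimum at ωB97M-V/def2-TZVP//B3LYP-D3(BJ)/def2-SVP in the gas phase that comes to 46.7 kcal/mol. The blind forecast of 40.0 kcal/mol for the barrier in electronic energy above the reactant at its lowest located minimum at ωB97M-V/def2-TZVP//B3LYP-D3(BJ)/def2-SVP in the gas phase was 6.7 kcal/mol too low.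

Now we walk through the kinds of energy on the same saddle point. Next on the board stands a barrier in electronic energy with zero-point energy above the reactant at its lowest located minimum at ωB97M-V/def2-TZVP//B3LYP-D3(BJ)/def2-SVP in the gas phase that comes to 43.8 kcal/mol. Then we write a barrier in enthalpy above the reactant at its lowest located minimum at ωB97M-V/def2-TZVP//B3LYP-D3(BJ)/def2-SVP in the gas phase that comes to 44.3 kcal/mol.

The free energy of activation is the free-energy difference between the saddle point and the reactant, the quantity that enters the rate of the step. Here we have a barrier in free energy (harmonic, 1 atm) above the reactant at its lowest located minimum at ωB97M-V/def2-TZVP//B3LYP-D3(BJ)/def2-SVP in the gas phase that comes to 42.1 kcal/mol. The low modes get their own treatment, and that entry is a barrier in free energy (low modes after Grimme, 1 atm) above the reactant at its lowest located minimum at ωB97M-V/def2-TZVP//B3LYP-D3(BJ)/def2-SVP in the gas phase that comes to 42.9 kcal/mol. Now the standard state, where we note a barrier in free energy (harmonic, 1 M) above the reactant at its lowest located minimum at ωB97M-V/def2-TZVP//B3LYP-D3(BJ)/def2-SVP in the gas phase that comes to 42.1 kcal/mol. Beside it goes a barrier in free energy (low modes after Grimme, 1 M) above the reactant at its lowest located minimum at ωB97M-V/def2-TZVP//B3LYP-D3(BJ)/def2-SVP in the gas phase that comes to 42.9 kcal/mol.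

Now we keep the geometries and change only the method. With the saddle point and the minima on both sides kept as optimised at B3LYP-D3(BJ)/def2-SVP, the barrier in electronic energy above the reactant at its lowest located minimum in the gas phase comes to 42.1 kcal/mol at B3LYP-D3(BJ)/def2-SVP, 41.8 kcal/mol at B3LYP/6-31G(d), 38.4 kcal/mol at B3LYP-D3(BJ)/def2-TZVP, 51.1 kcal/mol at M06-2X/6-31G(d) and 46.7 kcal/mol at ωB97M-V/def2-TZVP. Taking the shifts in turn, set against B3LYP-D3(BJ)/def2-SVP, B3LYP/6-31G(d)//B3LYP-D3(BJ)/def2-SVP moves the barrier, counted from the reactant at its lowest located minimum, by 0.3 kcal/mol, which counts as about the same, both in electronic energy in the gas phase. On the next line, set against B3LYP-D3(BJ)/def2-SVP, B3LYP-D3(BJ)/def2-TZVP//B3LYP-D3(BJ)/def2-SVP lowers the barrier, counted from the reactant at its lowest located minimum, by 3.7 kcal/mol, both in electronic energy in the gas phase. And on the line below, set against B3LYP-D3(BJ)/def2-SVP, M06-2X/6-31G(d)//B3LYP-D3(BJ)/def2-SVP raises the barrier, counted from the reactant at its lowest located minimum, by 9.0 kcal/mol, both in electronic energy in the gas phase.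

The surroundings come at the end of this list. Going from the gas phase to a conductor-like polarizable continuum model of acetonitrile at B3LYP-D3(BJ)/def2-SVP, in electronic energy, lowers the barrier, counted from the reactant at its lowest located minimum, by 2.0 kcal/mol. Alongside it, going from the gas phase to the SMD (solvation model based on density) continuum model of acetonitrile at B3LYP-D3(BJ)/def2-SVP, in electronic energy, lowers the barrier, counted from the reactant at its lowest located minimum, by 2.0 kcal/mol. On the third line of this list, going from the gas phase to the SMD (solvation model based on density) continuum model of toluene at B3LYP-D3(BJ)/def2-SVP, in electronic energy, moves the barrier, counted from the reactant at its lowest located minimum, by 1.0 kcal/mol, which counts as about the same.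

We finish at where the step leads. The calculation places a -12.0 kcal/mol reaction energy in electronic energy between the minima at the two ends of the path at ωB97M-V/def2-TZVP//B3LYP-D3(BJ)/def2-SVP in the gas phase. Beside it we note a -14.7 kcal/mol reaction energy in electronic energy between the minima at the two ends of the path at B3LYP-D3(BJ)/def2-SVP in the gas phase. The board also gets a -8.4 kcal/mol reaction energy in electronic energy between the separate, relaxed molecules of the two sides at ωB97M-V/def2-TZVP//B3LYP-D3(BJ)/def2-SVP in the gas phase. The blind forecast of -18.0 kcal/mol for the reaction energy in electronic energy between the separate, relaxed molecules of the two sides at ωB97M-V/def2-TZVP//B3LYP-D3(BJ)/def2-SVP in the gas phase was 9.6 kcal/mol too low.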